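`CN(C)[C:9]([O:7][CH2:4][C:1](c1ccccn1)=[CH2:2])=[S:5]`

C9 carries a dimethylamino group and is bonded to S5 by a double bond and to O7 by a single bond. O7 sits on the methylene carbon C4, and C4 is joined to C1, which bears a pyridyl group and the terminal methylene C2 through a double bond. The step as drawn is `CN(C)[C:9]([O:7][CH2:4][C:1](c1ccccn1)=[CH2:2])=[S:5]>>CN(C)[C:9](=[O:7])[S:5][CH2:2][C:1](c1ccccn1)=[CH2:4]`.

As drawn, from left to right, this step is a concerted [3,3] rearrangement of an O-allylic thiono compound to the S-allylic thiolo compound.

Which bonds change? S5-C2 forms and O7-C4 breaks. C9-O7 rises to a double bond and S5-C9 drops to a single bond. C1-C2 drops to a single bond and C4-C1 rises to a double bond. At the transition state the reacting atoms form a ring of six atoms, in a chair.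

What might one foresee from these structures? The forecaster reasoned that the dimethylamino group on C9 would make S5 nucleophilic and ease the step. A large, polarizable sulfur end should ease the ring geometry as well. The pyridyl group on C1 should have only a slight effect. The barrier should come in under that of an all-oxygen analogue. The forecaster reasoned that a carbon-oxygen double bond would be stronger than a carbon-sulfur double bond, so the step should be clearly downhill. The neighbouring nitrogen should add to that gain, and the shifted alkene should cost little.

How high is the barrier? Unless something else is named, an energy here is an electronic energy at ωB97M-V/def2-TZVP on geometries from B3LYP-D3(BJ)/def2-SVP in the gas phase, and a barrier is counted from the reactant at its lowest located minimum. The calculation puts the step at a 32.1 kcal/mol barrier in electronic energy above the reactant at its lowest located minimum at ωB97M-V/def2-TZVP//B3LYP-D3(BJ)/def2-SVP in the gas phase. The blind forecast of 25.0 kcal/mol for the barrier in electronic energy above the reactant at its lowest located minimum at ωB97M-V/def2-TZVP//B3LYP-D3(BJ)/def2-SVP in the gas phase lies 7.1 kcal/mol under the calculated value.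

Does the number depend on where the count begins? Moved to another starting point, the count gives a 31.6 kcal/mol barrier in electronic energy above the minimum at the reactant end of the path at ωB97M-V/def2-TZVP//B3LYP-D3(BJ)/def2-SVP in the gas phase.

What do other levels make of the same structures? Keeping the structures of the saddle point and of the minima on both sides as B3LYP-D3(BJ)/def2-SVP gave them, the barrier in electronic energy above the reactant at its lowest located minimum in the gas phase is 27.4 kcal/mol at B3LYP-D3(BJ)/def2-SVP, 32.9 kcal/mol at M06-2X/def2-TZVP, 33.6 kcal/mol at ωB97X-D/def2-SVP, 32.2 kcal/mol at ωB97X-D/def2-TZVP and 32.1 kcal/mol at ωB97M-V/def2-TZVP. Set against B3LYP-D3(BJ)/def2-SVP, M06-2X/def2-TZVP//B3LYP-D3(BJ)/def2-SVP raises the barrier, counted from the reactant at its lowest located minimum, by 5.5 kcal/mol, both in electronic energy in the gas phase. Two shifts belong beside it: set against B3LYP-D3(BJ)/def2-SVP, ωB97X-D/def2-SVP//B3LYP-D3(BJ)/def2-SVP raises the barrier, counted from the reactant at its lowest located minimum, by 6.2 kcal/mol, both in electronic energy in the gas phase, and set against B3LYP-D3(BJ)/def2-SVP, ωB97X-D/def2-TZVP//B3LYP-D3(BJ)/def2-SVP raises the barrier, counted from the reactant at its lowest located minimum, by 4.8 kcal/mol, both in electronic energy in the gas phase.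

Where does the step lead? The step has a reaction energy of -11.8 kcal/mol in electronic energy between the minima at the two ends of the path at ωB97M-V/def2-TZVP//B3LYP-D3(BJ)/def2-SVP in the gas phase. The path shows a reaction energy of -11.0 kcal/mol in electronic energy between the minima at the two ends of the path at B3LYP-D3(BJ)/def2-SVP in the gas phase. The calculation gives a reaction energy of -12.7 kcal/mol in electronic energy between the separate, relaxed molecules of the two sides at ωB97M-V/def2-TZVP//B3LYP-D3(BJ)/def2-SVP in the gas phase. The blind forecast of -16.0 kcal/mol for the reaction energy in electronic energy between the separate, relaxed molecules of the two sides at ωB97M-V/def2-TZVP//B3LYP-D3(BJ)/def2-SVP in the gas phase lies 3.3 kcal/mol under the calculated value.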